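Study notes, pyridone step. What the forecaster had: the structures, the list of bonds that change, the level, the medium and the question. What it lacked: any energy, length or bond order from the calculation. The step as drawn:

`c1cc[c:10]([nH:9]c1)=[O:7].CC(C)(C)O[C@:4](Oc1ccccc1)([N@H+:8]1C[C@@H](Cc2ccccc2)N[C@H]1Cc1ccccc1)[O-:3]>>[C@@H]1([N:8](C[C@H](N1)Cc1ccccc1)[C@:4](OC(C)(C)C)(Oc1ccccc1)[OH:3])Cc1ccccc1.[OH:7][c:10]1[n:9]cccc1`

As drawn, the step is a proton relay by way of 2-pyridone that turns a zwitterionic tetrahedral adduct into the neutral one.

Reading the drawing: in the substrate, C4 carries O3 with its negative charge, N8 with its positive charge and H8, plus a phenoxy group and a tert-butoxy group. The ring that holds N8 carries two benzyl groups. In the pyridone, H9 sits on N9 and O7 is double-bonded to C10. Two bonds form, O3-H9 and H8-O7. Two break, N8-H8 and N9-H9. In the products, N8 is a neutral amine nitrogen, O3 is a hydroxyl oxygen on C4, and O7 is a hydroxyl oxygen on C10.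

The forecaster reasoned that the charge-separated reactant should have nothing to stabilise it in the gas phase. It reasoned that O3 should be an extremely strong base and N8 a very strong acid. It argued that neutralising both charges should release far more energy than the pyridone would pay to tautomerise. The forecaster assumed that short contacts in a cyclic arrangement would hold both protons in the reactant. It concluded that little heavy-atom reorganisation would be needed and that the barrier should be small.

For the lengths, the forecaster judged the alkoxide to be the strongest driving partner. It expected H9 to run ahead and to sit between N9 and O3 at the saddle point. It reasoned that negative charge building on the pyridone would make O7 more basic and then pull H8. The forecaster expected H8 to belong mainly to N8 there, with N8-H8 stretched moderately because that bond should be elongated in the reactant.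

Now the calculation.

OrbMol v2 (a neural network potential) yielded both energies and geometries. Numbers mean gas-phase electronic energy, measured from the starting minimum; at the reactant end the molecules form a single complex.

For this step the computation yields a barrier of 5.7 kcal/mol. The blind guess of 2.5 kcal/mol for the barrier was 3.2 kcal/mol too low. Next comes a -0.5 kcal/mol reaction energy between the two end minima, the products staying together as one complex. At this level and between these minima, the step releases less energy than the forecaster expected. Just one starting conformer and arrangement of the partners was followed.

Now the geometries. The reactant has N8-H8 at 1.05 Å at the reactant end of the path and an N9-H9 distance of 1.05 Å at the reactant end of the path. The product has an O3-H9 distance of 0.99 Å at the path's product end and an H8-O7 distance of 1.00 Å at the product end of the path.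

GFN2-xTB supplied the bond orders, of Wiberg's kind. The saddle point shows O3-H9 with a bond order of 0.52 at the transition state, H8-O7 with a bond order of 0.21 and N8-H8 with a bond order of 0.68. The same structure has N9-H9 with a bond order of 0.35, C4-O3 with a bond order of 1.12 and O7-C10 with a bond order of 1.37.

Back to distances, on the pyridone side: the optimised transition state has H8-O7 at 1.46 Å at the saddle point and an N9-H9 distance of 1.36 Å at the transition state. On the alkoxide oxygen, the same structure has O3-H9 at 1.15 Å in the transition state. The forecast of 1.30 Å for O3-H9 proved 0.15 Å too long. The ammonium side gives an N8-H8 length of 1.11 Å in the transition state. The forecast of 1.15 Å for N8-H8 was 0.04 Å too long. The potential was trained to match ωB97M-V with def2-TZVPD. To match DFT on steps of this kind, the energy of the saddle point was lowered by three tenths of a kcal/mol. Electronic energies include no zero-point energy, and a hydrogen moves in this step.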